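`C/[CH:3]=[CH:6]/[CH2:7][O:2]/[CH:1]=[CH:4]/C1CC1>>C[C@@H:3]([CH:6]=[CH2:7])[C@@H:4](C1CC1)[CH:1]=[O:2]`

`CC(C)C/[CH:4]=[CH:1]/[O:2][CH2:7]/[CH:6]=[CH:3]/C>>CC(C)C[C@H:4]([C@@H:3](C)[CH:6]=[CH2:7])[CH:1]=[O:2]`

One class holds both reactions shown: taken from left to right as drawn, either one is a Claisen-type [3,3]-sigmatropic rearrangement of an allyl vinyl or allyl aryl ether, sulfide or amine.

The single change between the two structures is the group on C4: the cyclopropyl member carries a cyclopropyl ring there, joined through one of its three ring carbons, and the isobutyl member carries an isobutyl group, joined through its methylene carbon. On the left-hand side of each reaction stands an open-chain ether. Its oxygen O2 is bonded to C1, which is double-bonded to C4, and to C7, which is bonded to C6, and C6 is double-bonded to C3, the carbon that bears a methyl group. On the right-hand side stands an open-chain aldehyde, with C1 as its carbonyl carbon and a vinyl group, C6 and C7, on C3. The right-hand side has a new bond, C4-C3, and O2-C7 is lost. C1-O2 rises to a double bond, and so does C7-C6. C4-C1 drops to a single bond, and so does C6-C3. The changed group thus sits directly on an atom whose bonds change, on both sides: on the left C4 is an alkene carbon, and on the right C4 is bonded to C3 and to the aldehyde carbon C1.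

Two reaction energies within 1.0 kcal/mol of each other are too close to call; otherwise the more negative one is named as the lower; either member's reaction energy is a difference between the reactant and the product, each at its lowest located minimum: right-hand side less left-hand side; structures are not part of the comparison: reactants and products are the gas-phase ones in both media; the reaction energies compared are electronic ones, from the single level B3LYP-D3(BJ)/def2-SVP.

Taken in the gas phase, the reaction energy is -14.7 kcal/mol in the cyclopropyl member's case and -11.6 kcal/mol in the isobutyl member's: a difference of 3.1 kcal/mol, and the cyclopropyl member lies lower.

The cyclopropyl member has a reaction energy of -14.9 kcal/mol in a conductor-like polarizable continuum model of toluene, the isobutyl member one of -12.5 kcal/mol, so that the cyclopropyl member lies 2.4 kcal/mol lower.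

Subtracting the cyclopropyl member's reaction energy from the isobutyl member's gives the energy of a formal exchange: the isobutyl member's reaction forwards, the cyclopropyl member's backwards.

On going from the gas phase to the conductor-like model of toluene the reaction energy of the cyclopropyl member shifts by -0.2 kcal/mol, the one of the isobutyl member by -0.9 kcal/mol: the difference goes from +3.1 kcal/mol to +2.4 kcal/mol, a change of 0.7 kcal/mol.

For 1,477 pairs from 1,515 reactions of the class, 0.3 kcal/mol is the median size of a difference's change, 0.6 kcal/mol that of a reaction energy's shift; in eight pairs out of ten the change is 0.6 kcal/mol or less; a lower member can be named in the gas phase in 1,083 pairs: in the conductor-like model of toluene the same member is lower in 1,015, the other in none, and the call is too close in 68; this pair is part of that count.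

Looking ahead to the next pair of this class, the difference in the gas phase serves as the estimate in the conductor-like model of toluene, to within 0.6 kcal/mol eight times out of ten; of the 1,083 ranked pairs the ranking survives in 1,015; single reaction energies are shifted at least twice as much, 0.6 kcal/mol against 0.3 kcal/mol in the median; the accuracy of the continuum model is not what these counts test.

The rule, applied to this pair, misses by 0.7 kcal/mol, outside the 0.6 kcal/mol allowed; the ranking is the same both times: the cyclopropyl member lies lower in the gas phase and in the conductor-like model of toluene.

How often such an estimate holds was counted on some computed cases of the class; for further cases it may hold less often.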